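A: What does it cost to open this ring, and how far has its breaking bond stretched at the top of the climb? Here is the step as drawn: `F[C@@H:4]1[CH2:6][C:8](c2ccccc2)=[N:9]1>>F/[CH:4]=[N:9]\[C:8](c1ccccc1)=[CH2:6]`

B: What kind of step is that?

A: As drawn, from left to right, this step is a four-electron ring opening of a 1-azetine.

B: Then walk me through the drawing. What is in the ring, and what is attached to it?

A: The drawn ring has four atoms, three carbons and a nitrogen. C4 carries the fluorine and one hydrogen, C6 is a methylene, and C8 carries the phenyl ring.

B: And which bonds have to change?

A: C6-C4 breaks. C6-C8 rises to a double bond, N9-C4 rises to a double bond, and C8-N9 drops to a single bond.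

B: So the fluorine stays on one end of the breaking bond, and the other end is the methylene. What happens to the length of that bond?

A: The optimised structures have C6-C4 at 1.55 Å at the reactant end of the path and C6-C4 at 2.13 Å at the transition state. By bond order is meant the Wiberg bond order in the IAO basis, by charge the IAO charge, at B3LYP-D3(BJ)/def2-SVP. In those terms, C6-C4 has made 49% of its change in bond order at the transition state.

B: And the three bonds that stay in place, what do they look like at that point?

A: The saddle point shows a C6-C8 bond order of 1.32, an N9-C4 bond order of 1.37 and a C8-N9 bond order of 1.42.

B: Where does that put it between reactant and product?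

A: This is a central transition state.

B: Does anything stand between the two ends on the path?

A: The path runs in one stage.

B: Which end of the breaking bond takes up charge on the way there?

A: At the methylene end the calculation places -0.32 e on C6 at the reactant end of the path and -0.37 e on C6 at the transition state. At the fluorine end it places 0.30 e on C4 at the reactant end of the path and 0.32 e on C4 at the transition state.

B: Now the cost. How high is the top?

A: For the energies, barriers are counted from the reactant at its lowest located minimum; unless something else is named they are given in electronic energy, in the gas phase, at B3LYP-D3(BJ)/def2-TZVP//B3LYP-D3(BJ)/def2-SVP. The step has a barrier in electronic energy above the reactant at its lowest located minimum at B3LYP-D3(BJ)/def2-TZVP//B3LYP-D3(BJ)/def2-SVP in the gas phase that comes to 40.2 kcal/mol.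

B: And where does it end?

A: From `F[C@@H]1CC(c2ccccc2)=N1` to `C=C(/N=C\F)c1ccccc1` the calculation gives a reaction energy in electronic energy between the separate, relaxed molecules of the two sides at B3LYP-D3(BJ)/def2-TZVP//B3LYP-D3(BJ)/def2-SVP in the gas phase that comes to -6.0 kcal/mol.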